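`COC[C@H:5]1[CH:9]=[CH:3][CH2:4][C:1](=O)[O:7]1`

Two bonds have to break in this step: C4-C1 and C5-O7. Both belong to the six-membered ring of the lactone `COC[C@H:5]1[CH:9]=[CH:3][CH2:4][C:1](=O)[O:7]1`, which runs through C5, C9, C3, C4, C1 and O7 and back to C5. Nothing new is joined; every other change is one of bond order between atoms that are already neighbours. C4-C3 rises to a double bond, C9-C5 rises to a double bond and O7-C1 rises to a double bond, while C3-C9 drops to a single bond. The ring thus opens into two molecules, the diene `[CH2:4]=[CH:3]/[CH:9]=[CH:5]/COC` and carbon dioxide, `O=C=O`. The methoxymethyl group stays on C5 as drawn.

The saddle point of this step and the minima on both sides were optimised at B3LYP-D3(BJ)/def2-SVP in the gas phase. The other two levels, B3LYP-D3(BJ)/def2-TZVP and ωB97X-D/def2-SVP, are single points on those same structures. How far does the barrier shift when only the basis set is exchanged, and how far when only the functional is exchanged? How high is the barrier at each level? And what becomes of the reaction energy?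

Barriers are counted from the reactant at its lowest located minimum; unless something else is named they are given in electronic energy, in the gas phase, at B3LYP-D3(BJ)/def2-SVP. On the side of the basis set, going from B3LYP-D3(BJ)/def2-SVP to B3LYP-D3(BJ)/def2-TZVP//B3LYP-D3(BJ)/def2-SVP, in electronic energy in the gas phase, lowers the barrier, counted from the reactant at its lowest located minimum, by 3.2 kcal/mol. Turning to the other functional with the basis set kept, going from B3LYP-D3(BJ)/def2-SVP to ωB97X-D/def2-SVP//B3LYP-D3(BJ)/def2-SVP, in electronic energy in the gas phase, raises the barrier, counted from the reactant at its lowest located minimum, by 7.3 kcal/mol.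

For this one saddle point, keeping the structures of the saddle point and of the minima on both sides as B3LYP-D3(BJ)/def2-SVP gave them, the barrier in electronic energy above the reactant at its lowest located minimum in the gas phase is 36.1 kcal/mol at B3LYP-D3(BJ)/def2-SVP, 32.9 kcal/mol at B3LYP-D3(BJ)/def2-TZVP and 43.4 kcal/mol at ωB97X-D/def2-SVP.

Now the two sides of the step, the lactone on the one hand and the diene with carbon dioxide on the other. Between them the calculation places a reaction energy in electronic energy between the separate, relaxed molecules of the two sides at B3LYP-D3(BJ)/def2-SVP in the gas phase that comes to 3.9 kcal/mol. The next level in the same order gives a reaction energy in electronic energy between the separate, relaxed molecules of the two sides at B3LYP-D3(BJ)/def2-TZVP//B3LYP-D3(BJ)/def2-SVP in the gas phase that comes to -3.2 kcal/mol. The remaining level gives a reaction energy in electronic energy between the separate, relaxed molecules of the two sides at ωB97X-D/def2-SVP//B3LYP-D3(BJ)/def2-SVP in the gas phase that comes to 7.8 kcal/mol. Outside that comparison, ωB97M-V/def2-TZVP, which benchmarks usually find more accurate, gives this step a barrier of 42.1 kcal/mol and a reaction energy of +3.9 kcal/mol on the same geometries. Whether the step is uphill or downhill therefore depends on the level.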